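`[Au+:3]<-1(<-[C:4](c2c([NH2:5])ncc(c2)-c2sc(NC(=O)C3(C)CCCCC3)nc2C)#[C:1]1C)<-[C:2]1N(c2c(C)cc(C)cc2C)CCN1c1c(cc(C)cc1C)C>>[Au:3](<-[C:2]1N(CCN1c1c(C)cc(C)cc1C)c1c(cc(cc1C)C)C)[C:4]1c2cc(cnc2[NH2+:5][C:1]=1C)-c1sc(nc1C)NC(=O)C1(C)CCCCC1`

At the far end of the drawing, a methylcyclohexyl carbonyl group sits on an amide nitrogen, which is bonded to a methylthiazole ring. That ring is joined to a pyridine ring, which carries the amino nitrogen N5 on the carbon next to its ring nitrogen. The neighbouring ring carbon bears the alkyne C4-C1, and a methyl group sits on C1. Au3 holds this alkyne side-on. In the starting complex Au3 holds a dimesityl imidazolidinylidene carbene. The step is the attack of an ortho heteroatom on an aryl alkyne bound to gold. By the drawing, C1-N5 forms, and Au3-C1 breaks. The origin of both geometries and energies is a neural network potential named OrbMol v2. The system is a cation with one charge, taken without a counterion.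

The forecaster was given the drawing, the kind of step, the method and a note on the starting form, and no number. The forecaster took the saturated carbene for a strong donor and judged the cation a fairly soft electrophile, with the mesityl flanks too remote to hinder the reacting edge. The forecaster credited the methyl on C1 with stabilising positive charge there and judged the side-on hold already slipped towards C4. N5 looked a poor nucleophile, its lone pair delocalised into the electron-poor pyridine ring and forced to twist out of conjugation to reach C1, while the endo closure demanded an awkward attack angle; a moderate-to-substantial barrier seemed likely. The new carbon-nitrogen bond, the firm gold-vinyl bond and the fused ring (mistakenly taken as aromatic-like, though N5 has no lone pair left to complete a sextet) were weighed against a localised charge on a tetrahedral ammonium nitrogen with no proton transfer to relieve it, and the step was judged slightly uphill. From an uphill step the forecaster reasoned to a fairly late saddle point, with C1-N5 well closed and Au3-C1 stretched almost to its product separation as gold slid onto C4.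

OrbMol v2 was fitted to ωB97M-V/def2-TZVPD; a small network trained at this level on like steps corrected its electronic energies. The electronic energies hold no zero-point energy. The measure is gas-phase electronic energy, from the starting form. The forward crossing takes a 17.4 kcal/mol barrier. A single initial conformer lies behind the barrier. For the barrier the guess was 20.0 kcal/mol, 2.6 kcal/mol too high. Counted from the start, the final form is 4.5 kcal/mol lower. For end minus start the forecast stood at 4.0 kcal/mol, 8.5 kcal/mol too high. The profile also carries 21.9 kcal/mol for the reverse step.

C1-N5 is 2.29 Å at the transition state and 1.52 Å in the product form. On C1-N5 in the transition state the forecaster said 1.95 Å, which is 0.34 Å too short. At the saddle point Au3-C1 reads 2.76 Å; it is 2.25 Å in the reactant form and 3.09 Å in the product form. On Au3-C1 at the saddle the forecaster gave 2.85 Å, which is 0.09 Å too long. Au3-C4 runs from 2.25 Å through 2.08 Å at the saddle point to 2.04 Å. At the saddle point C4-C1 measures 1.26 Å; it is 1.23 Å in the reactant form and 1.34 Å in the product form. The angle Au3-C4-C1 runs from 74° in the reactant form to 109° in the transition state and to 132° in the product form. The angle C2-Au3-C4 is 174° both at the saddle point and in the product form. The other steps of the cycle were not calculated.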